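Before trusting any barrier, ask what the structures alone tell. The reactant `C[C:5]1(O)[NH:7][C:2](=O)[CH2:9]1` is a ring of four atoms: C5, N7, C2 and C9. C5 carries a methyl group and a hydroxyl group. N7 carries one hydrogen and sits between C5 and the carbonyl carbon C2. C9 is a methylene group that links C2 back to C5. The products are `[H]/[N:7]=[C:5](/C)O` and `O=[C:2]=[CH2:9]`, so the ring has to come apart into two pieces, each keeping two of the ring atoms.

Which bonds must go? C5-C9 breaks, and N7-C2 breaks. What do the remaining two ring bonds become? C9-C2 rises to a double bond, which gives the fragment that holds the carbonyl oxygen. C5-N7 rises to a double bond, which gives the fragment that keeps the methyl and hydroxyl groups on C5 and the hydrogen on N7. At the saddle point the reacting atoms form a ring of four atoms.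

How high is the climb, and does the number stay put when the level changes? A number means nothing until its convention is fixed: energies are given in electronic energy at B3LYP-D3(BJ)/def2-SVP in the gas phase, unless something else is named, and a barrier is counted from the minimum at the reactant end of the path. The saddle point and the minima on both sides were optimised at that level, and every other level is a single point on those structures.

What does the geometry's own level give? The calculation gives a barrier of 43.3 kcal/mol in electronic energy above the minimum at the reactant end of the path at B3LYP-D3(BJ)/def2-SVP in the gas phase. Where do the products lie? The calculation gives a 22.4 kcal/mol reaction energy in electronic energy between the minima at the two ends of the path at B3LYP-D3(BJ)/def2-SVP in the gas phase.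

What happens when the dispersion correction is left away and all else is kept? The calculation then gives a barrier of 43.9 kcal/mol in electronic energy above the minimum at the reactant end of the path at B3LYP/def2-SVP//B3LYP-D3(BJ)/def2-SVP in the gas phase. As for the shift, set against B3LYP-D3(BJ)/def2-SVP, B3LYP/def2-SVP//B3LYP-D3(BJ)/def2-SVP moves the barrier, counted from the minimum at the reactant end of the path, by 0.5 kcal/mol, which counts as about the same, both in electronic energy in the gas phase. For the two ends of the path it gives a 20.6 kcal/mol reaction energy in electronic energy between the minima at the two ends of the path at B3LYP/def2-SVP//B3LYP-D3(BJ)/def2-SVP in the gas phase.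

The next level changes both names at once. Here the calculation gives a barrier of 46.7 kcal/mol in electronic energy above the minimum at the reactant end of the path at M06-2X/def2-TZVP//B3LYP-D3(BJ)/def2-SVP in the gas phase. How does that compare with the starting value? Set against B3LYP-D3(BJ)/def2-SVP, M06-2X/def2-TZVP//B3LYP-D3(BJ)/def2-SVP raises the barrier, counted from the minimum at the reactant end of the path, by 3.3 kcal/mol, both in electronic energy in the gas phase. For the products the calculation gives a 20.8 kcal/mol reaction energy in electronic energy between the minima at the two ends of the path at M06-2X/def2-TZVP//B3LYP-D3(BJ)/def2-SVP in the gas phase.

One level remains to be asked. It gives a barrier of 47.5 kcal/mol in electronic energy above the minimum at the reactant end of the path at ωB97M-V/def2-TZVP//B3LYP-D3(BJ)/def2-SVP in the gas phase, and for the products a 22.0 kcal/mol reaction energy in electronic energy between the minima at the two ends of the path at ωB97M-V/def2-TZVP//B3LYP-D3(BJ)/def2-SVP in the gas phase. As for the barrier's shift, set against B3LYP-D3(BJ)/def2-SVP, ωB97M-V/def2-TZVP//B3LYP-D3(BJ)/def2-SVP raises the barrier, counted from the minimum at the reactant end of the path, by 4.1 kcal/mol, both in electronic energy in the gas phase.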